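Let us begin with what the two paths share: the same two molecules at the start. Take `[CH2:8]=[N+:4]=[N-:2]`. You see a chain of three atoms, with a methylene end at C8, N4 in the middle with a formal positive charge, and N2 at the other end with a formal negative charge. Now take `C[C:7]#[C:1]c1cccc(C#N)c1`. Its triple bond joins C7 and C1; C7 carries a methyl group, and C1 carries a benzene ring with a cyano group on it.

What must happen to these two molecules? The two ends of the chain, C8 and N2, must each bond to one carbon of the triple bond. On either path two new bonds form. C8-N4 drops to a single bond, and the link between C7 and C1 ends up as a double bond. The product of either path holds a five-membered ring of C7, C1, C8, N4 and N2. At the transition state of each path, the reacting atoms form a ring of five atoms.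

Where, then, is the fork? It lies in which end of the chain meets which carbon. Path 2 is drawn as `[CH2:8]=[N+:4]=[N-:2].C[C:7]#[C:1]c1cccc(C#N)c1>>C[C:7]1=[C:1](c2cccc(C#N)c2)[CH2:8][N:4]=[N:2]1`. C8-C1 and N2-C7 form: the methylene end meets the carbon with the benzene ring, and N2 meets the carbon with the methyl group. Path 1 is drawn as `[CH2:8]=[N+:4]=[N-:2].C[C:7]#[C:1]c1cccc(C#N)c1>>C[C:7]1=[C:1](c2cccc(C#N)c2)[N:2]=[N:4][CH2:8]1`. C8-C7 and N2-C1 form, and each end of the chain meets the other carbon.

That leaves you three open questions. How far have the new bonds come at each transition state? How high is each barrier from the shared start? And in what do the two transition states differ?

You need a measure for the first question. By bond order is meant the Wiberg bond order in the IAO basis, at B3LYP-D3(BJ)/def2-SVP. Start with path 2. How far has each new bond come? C8-C1 has covered 29% of the way to its product bond order at the transition state of path 2, and N2-C7 has covered 24% of the way to its product bond order. Now put the same question to path 1. C8-C7 has covered 33% of the way to its product bond order at the transition state of path 1, and N2-C1 has covered 18% of the way to its product bond order.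

Now for the heights, and you need a convention for them. What follows is electronic energy at ωB97M-V/def2-TZVP on geometries from B3LYP-D3(BJ)/def2-SVP in the gas phase, with each barrier counted from the separated molecules, wherever nothing else is named. In the calculation, the barrier in electronic energy above the separated molecules at ωB97M-V/def2-TZVP//B3LYP-D3(BJ)/def2-SVP in the gas phase on path 1, 18.3 kcal/mol, and that on path 2, 18.5 kcal/mol, are about the same. Put as a gap, the barrier in electronic energy above the separated molecules at ωB97M-V/def2-TZVP//B3LYP-D3(BJ)/def2-SVP in the gas phase of path 2 and that of path 1 lie 0.2 kcal/mol apart, which counts as about the same. What verdict do these two barriers allow? Path 1 and path 2 lie too close to name a winner.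

Now set the two transition states side by side. How far have the forming bonds come on the whole? The mean share of their change in bond order that the two forming bonds have made at the transition state of path 1, 26%, and that at the transition state of path 2, 27%, are about the same. How evenly do the two new bonds of each path grow? The synchronicity at the transition state of path 1, 0.70, is smaller than that at the transition state of path 2, 0.90. Which of the two new bonds on path 1 has come further? At the transition state of path 1, N2-C1 is less advanced than C8-C7. And where do the transition states stand on the way from the start to the ring? The transition state is early in both paths.

What about the two products, once each ring has closed? As computed, the reaction energy in electronic energy between the separate, relaxed molecules of the two sides at ωB97M-V/def2-TZVP//B3LYP-D3(BJ)/def2-SVP in the gas phase on path 1, -55.4 kcal/mol, and that on path 2, -55.1 kcal/mol, are about the same. Finally, set a second pair of barriers beside those you have seen: the barrier in electronic energy above the separated molecules at B3LYP-D3(BJ)/def2-SVP in the gas phase on path 1, 14.7 kcal/mol, and that on path 2, 15.6 kcal/mol, are about the same.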